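`C[C:4](N)([NH2:5])[CH2:7][CH:1]=O`

Which bonds are made and broken among N5, C1, C4 and C7 in `C[C:4](N)([NH2:5])[CH2:7][CH:1]=O>>C[C:4](N)=[CH2:7].O=[CH:1][NH2:5]`? The class of this step gathers steps that start from one molecule, drawn from two public data sets and recomputed alike, in each of which, as here, a carbon-nitrogen bond forms, a carbon-carbon bond breaks, a carbon-nitrogen bond breaks and a carbon-carbon single bond becomes a double bond. Of a structure only the changing bonds, and which of them have an atom in common, decide on membership; 10 non-hydrogen atoms is the largest member's size.

What does the reactant `C[C:4](N)([NH2:5])[CH2:7][CH:1]=O` hold at these atoms? It is an aldehyde on a chain of four carbons. C1 is the aldehyde carbon, double-bonded to oxygen and bearing one hydrogen. C7 is a methylene group joined to C1 and to C4. C4 carries a methyl group and two amino groups, and N5 is the nitrogen of one of them.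

What has to happen at C1? The N5-C1 bond forms and C7-C1 breaks. C1 now bears its oxygen, its hydrogen and N5, in formamide, `NC=O`.

And at C4? C4-N5 breaks and C4-C7 rises to a double bond. C4 now bears its methyl group and the other amino group, and C7 is a methylene end, in the enamine `C=C(C)N`.

What shape do the reacting atoms take at the saddle point? C4, C7, C1 and N5 form a ring of four atoms there.

Gas phase, electronic energies, barriers from the minimum at the reactant end of the path; the geometries come from B3LYP-D3(BJ)/def2-SVP.

-0.1 kcal/mol: by so much this step's barrier moves from B3LYP/def2-SVP, 41.7 kcal/mol, to B3LYP-D3(BJ)/def2-SVP, 41.6 kcal/mol. For that change the class's median is -0.5 kcal/mol over 419 steps computed alike; eight of ten lie between -1.5 kcal/mol and +0.1 kcal/mol; this step lies inside that span. A small median move, -0.5 kcal/mol: the allowance is what to mind; what carries over to a next step computed alike is the barrier at B3LYP/def2-SVP plus the class's median, with an allowance of 1.0 kcal/mol, as an estimate of the barrier at B3LYP-D3(BJ)/def2-SVP: of the steps counted, eight of ten or more bear that out. For this step the sum of 41.7 kcal/mol and the median is 41.2 kcal/mol; the barrier at B3LYP-D3(BJ)/def2-SVP is 41.6 kcal/mol, 0.4 kcal/mol away, within the allowance; without the median the distance is 0.1 kcal/mol; here the barrier at B3LYP/def2-SVP taken as it is lies nearer than the sum. This step is one of the 419 steps counted.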